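Start with what you can read off the drawing: `COC(=O)c1ccc([C@@H:7]2[CH:6]=[CH:8][CH2:5][S@@:1](=O)[O:2]2)cc1>>COC(=O)c1ccc(/[CH:7]=[CH:6]\[CH:8]=[CH2:5])cc1.O=[S:1]=[O:2]`. As drawn, from left to right, this step is a retro-hetero-Diels-Alder loss of sulfur dioxide from a sultine to a diene.

What sits on the atoms that react? Take the six-membered ring of the sultine and walk it once: C7, C6, C8, C5, S1, O2, with O2 joined back to C7. C7 carries one hydrogen, O2 and a benzene ring, and that benzene ring has a methyl ester group in the para position. C5 is a methylene group between S1 and C8. And S1? It carries C5, O2 and a second oxygen outside the ring, joined by a double bond. C6 and C8 each carry one hydrogen and share the ring's carbon-carbon double bond. C7 and S1 are both stereocentres as drawn.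

Which bonds change? Two bonds break, C5-S1 and C7-O2, and the ring comes apart into two molecules. What is new in them? In the open carbon chain, C5-C8 rises to a double bond, C6-C7 rises to a double bond, and C6-C8 drops to a single bond. C5 is now a methylene end, and across C6-C7 the benzene ring on C7 stands cis to C8. In the sulfur dioxide, O2-S1 rises to a double bond, and S1 now bears two oxygens and no carbon.

The two barriers told here count from the reactant at its lowest located minimum; in this class one molecule passes through the saddle point; all at B3LYP-D3(BJ)/def2-SVP in the gas phase, the geometries and harmonic frequencies too. The transition state computed for this step is the endo one. Zero-point energy is what a molecule's vibrations keep at absolute zero; a barrier takes in its change from starting point to saddle point. This step's barrier is 20.2 kcal/mol in electronic energy and 18.6 kcal/mol with zero-point energy: a correction of -1.6 kcal/mol. Counted over 324 of the class's steps, the correction has a median of -1.7 kcal/mol; the middle four fifths reach from -1.9 kcal/mol to -1.5 kcal/mol; the step told here lies inside that range. An estimate for a further step of the class: its electronic barrier with 1.7 kcal/mol taken off, give or take 0.2 kcal/mol; at least four counted steps in five bear that out. What the median correction gives here, 18.5 kcal/mol, misses the computed 18.6 kcal/mol by 0.1 kcal/mol: inside the margin.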